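In `[CH2:4]=[NH+:2][CH2-:1].C1CC1[C:5]#[CH:6]>>C1CC1[C:5]1=[CH:6][CH2:4][NH:2][CH2:1]1`, two bonds form, C4-C6 and C1-C5, and none breaks. The molecule carrying the nitrogen is a chain of three heavy atoms. C4 is a methylene carbon doubly bonded to N2, N2 bears one hydrogen and a positive formal charge, and C1 is a methylene carbon with a negative formal charge, singly bonded to N2. The other molecule is an alkyne, with C5 and C6 joined by a triple bond. C6 bears a hydrogen and C5 bears a cyclopropyl group, which is the one substituent next to any reacting atom. As the new bonds close, C4-N2 drops to a single bond and C6-C5 drops to a double bond. The product holds a new ring of five atoms, made up of C1, N2, C4, C6 and C5. In it, C1 and C4 are methylene carbons, each bonded to N2 and to one former alkyne carbon, and N2 is a neutral amine nitrogen that keeps its hydrogen.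

The numbers of 39 reactions of our own computing, each, as drawn, a 1,3-dipolar cycloaddition of an azomethine ylide to an alkyne, stand together on a card (a summary in numbers, counted over reactions of one class) of this reaction's class; all of them pair an azomethine ylide with a terminal alkyne; of each the card counts the path that bonds the substituted carbon of the alkyne to an unsubstituted carbon end of the dipole; their size: 7 to 11 non-hydrogen atoms in all. At ωB97M-V/def2-TZVP//B3LYP-D3(BJ)/def2-SVP in the gas phase, all energies are electronic; a barrier counts from the separated molecules. The card's barriers have a median of -0.1 kcal/mol; eight of ten lie between -2.4 kcal/mol and 1.9 kcal/mol; where a barrier bears a minus sign the saddle point lies below the separated molecules. The card's test on itself: each member is left out in turn and given the median of the others; the mean absolute error is 1.7 kcal/mol, and 69% of the estimates lie within two kcal/mol. Left out in its turn, this reaction is given -0.2 kcal/mol. Computed for this reaction itself, the barrier is 2.4 kcal/mol. Among the card's barriers this one lies over the upper end of the span that holds eight of ten. The estimate stands 2.6 kcal/mol too low, which is larger than the 1.7 kcal/mol that the card errs by on the mean. For the two forming bonds the card keeps two counts: one of the shorter and one of the longer in each reaction; at the saddle point, for the shorter forming bond (C4-C6 here) the card's middle eight tenths run from 2.39 Å to 2.53 Å, the card's estimate is 2.51 Å, the calculated length 2.50 Å; for the longer forming bond (C1-C5 here) the card's middle eight tenths run from 2.51 Å to 2.66 Å, the card's estimate is 2.55 Å, the calculated length 2.51 Å.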